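Around the reacting atoms stand a propyl chain, a ketone carbonyl and a diazo group: `CC[CH2:1][C:4](=O)[CH:6]=[N+:3]=[N-:5]>>CC[CH2:1][CH:6]=[C:4]=O.[N:3]#[N:5]`. The step drawn here, read from left to right, is a Wolff rearrangement. The reactant `CC[CH2:1][C:4](=O)[CH:6]=[N+:3]=[N-:5]` is a diazo ketone. Its carbonyl carbon C4 carries the propyl chain through the methylene carbon C1, and its other neighbour is C6. C6 bears one hydrogen and the diazo group, with N3 bonded to C6 and N5 at the end of the chain; N3 has the formal positive charge and N5 the formal negative one. C6-N3 breaks, and N3 and N5 leave as dinitrogen, `[N:3]#[N:5]`. N3-N5 rises to a triple bond. C1-C4 breaks and C1-C6 forms. C4-C6 rises to a double bond, and the organic product is the ketene `CCCC=C=O`. Each barrier stands above the reactant at its lowest located minimum; the geometries are those optimised in the gas phase, and a solvent model enters by single-point energies on them; all barriers rest on electronic energies from B3LYP-D3(BJ)/def2-SVP. For this step the calculation gives a barrier of 43.4 kcal/mol in a conductor-like polarizable continuum model of acetonitrile and of 44.1 kcal/mol in the SMD (solvation model based on density) continuum model of acetonitrile, and the shift is +0.7 kcal/mol. In the class as counted, 110 steps, the same change of model shifts the barrier by +0.6 kcal/mol in the median, and by +0.3 kcal/mol to +0.8 kcal/mol in eight of ten; this step belongs to those counted and lies within that span. Turning to a further step of this class, add 0.6 kcal/mol to its barrier in the conductor-like model of acetonitrile to estimate the one in the SMD model of acetonitrile; the margin on that is 0.3 kcal/mol, the farthest that the span runs from its median; the margin speaks of the shift alone and leaves open whether either model is right. For the step at hand, 43.4 kcal/mol plus 0.6 kcal/mol gives 44.0 kcal/mol, and the calculation in the SMD model of acetonitrile has 44.1 kcal/mol, a distance of 0.1 kcal/mol, inside the margin; the barrier in the conductor-like model of acetonitrile, left as it is, lies 0.7 kcal/mol from the value computed in the SMD model of acetonitrile. On the same geometries the more reliable ωB97M-V/def2-TZVP puts this step's gas-phase barrier 10.3 kcal/mol lower than B3LYP-D3(BJ)/def2-SVP does.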